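`N#Cc1ccc(/[N:3]=[CH:2]/[CH:4]=[N+:7]=[N-:5])cc1`

The question is how high the barrier of this step stands, and how that figure depends on the kind of energy, the level of theory and the medium. N3 is the imine nitrogen: it carries a phenyl ring with a cyano group para to it, and its double bond runs to C2. C2 bears one hydrogen and is joined to C4, which bears one hydrogen and the diazo group, with N7 bonded to C4 and N5 at the end of the chain. The reaction as drawn is `N#Cc1ccc(/[N:3]=[CH:2]/[CH:4]=[N+:7]=[N-:5])cc1>>N#Cc1ccc(-[n:3]2[cH:2][cH:4][n:7][n:5]2)cc1`. The step drawn here, read from left to right, is a ring closure of an alpha-diazoimine to a 1,2,3-triazole. The new bond is N3-N5, and the product holds a five-membered ring of N3, C2, C4, N7 and N5.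

The forecaster reasoned that rotation about the C2-C4 bond would bring N3 and N5 within reach. It judged the cost of that rotation to be small. The forecaster pictured a concerted reorganisation of the electrons. The lone pair on N3 was expected to bond to the terminal nitrogen N5, and the para cyano group should raise the barrier by reducing the nucleophilicity of N3. The forecaster expected the reaction to release energy because the diazo group would be consumed, a new bond would form and a stable aromatic ring would result.

Barriers are counted from the minimum at the reactant end of the path; unless something else is named they are given in electronic energy, in the gas phase, at ωB97M-V/def2-TZVP//B3LYP-D3(BJ)/def2-SVP. For this closure the calculation gives a barrier of 10.0 kcal/mol in electronic energy above the minimum at the reactant end of the path at ωB97M-V/def2-TZVP//B3LYP-D3(BJ)/def2-SVP in the gas phase. The blind forecast of 12.0 kcal/mol for the barrier in electronic energy above the minimum at the reactant end of the path at ωB97M-V/def2-TZVP//B3LYP-D3(BJ)/def2-SVP in the gas phase came out 2.0 kcal/mol too high, which counts as a hit.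

The kinds of energy come next, beginning with the zero-point correction, which brings a barrier of 9.9 kcal/mol in electronic energy with zero-point energy above the minimum at the reactant end of the path at ωB97M-V/def2-TZVP//B3LYP-D3(BJ)/def2-SVP in the gas phase. The enthalpy of activation is the difference in enthalpy between the saddle point and the reactant minimum, the heat content that the system must take up to reach the saddle point. The calculation then has a barrier of 9.3 kcal/mol in enthalpy above the minimum at the reactant end of the path at ωB97M-V/def2-TZVP//B3LYP-D3(BJ)/def2-SVP in the gas phase. The free-energy treatment yields a barrier of 10.7 kcal/mol in free energy (harmonic, 1 atm) above the minimum at the reactant end of the path at ωB97M-V/def2-TZVP//B3LYP-D3(BJ)/def2-SVP in the gas phase. Treating the low modes differently yields a barrier of 10.5 kcal/mol in free energy (low modes after Grimme, 1 atm) above the minimum at the reactant end of the path at ωB97M-V/def2-TZVP//B3LYP-D3(BJ)/def2-SVP in the gas phase. The change of standard state comes with a barrier of 10.7 kcal/mol in free energy (harmonic, 1 M) above the minimum at the reactant end of the path at ωB97M-V/def2-TZVP//B3LYP-D3(BJ)/def2-SVP in the gas phase. With both changes in place, the step has a barrier of 10.5 kcal/mol in free energy (low modes after Grimme, 1 M) above the minimum at the reactant end of the path at ωB97M-V/def2-TZVP//B3LYP-D3(BJ)/def2-SVP in the gas phase.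

Now the level of theory. With the saddle point and the minima on both sides kept as optimised at B3LYP-D3(BJ)/def2-SVP, the barrier in electronic energy above the minimum at the reactant end of the path in the gas phase comes to 7.7 kcal/mol at B3LYP-D3(BJ)/def2-SVP, 7.4 kcal/mol at B3LYP-D3(BJ)/6-31G(d), 10.0 kcal/mol at ωB97X-D/6-311+G(d,p), 9.3 kcal/mol at ωB97X-D/def2-SVP and 10.0 kcal/mol at ωB97M-V/def2-TZVP. Each of these can be set against the level of the geometry. In electronic energy in the gas phase, the change from B3LYP-D3(BJ)/def2-SVP to B3LYP-D3(BJ)/6-31G(d)//B3LYP-D3(BJ)/def2-SVP moves the barrier, counted from the minimum at the reactant end of the path, by 0.3 kcal/mol, which counts as about the same. Next, in electronic energy in the gas phase, the change from B3LYP-D3(BJ)/def2-SVP to ωB97X-D/def2-SVP//B3LYP-D3(BJ)/def2-SVP raises the barrier, counted from the minimum at the reactant end of the path, by 1.6 kcal/mol. Then, in electronic energy in the gas phase, the change from B3LYP-D3(BJ)/def2-SVP to ωB97X-D/6-311+G(d,p)//B3LYP-D3(BJ)/def2-SVP raises the barrier, counted from the minimum at the reactant end of the path, by 2.3 kcal/mol.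

The solvent shifts come last. Going from the gas phase to a conductor-like polarizable continuum model of acetonitrile at B3LYP-D3(BJ)/def2-SVP, in electronic energy, moves the barrier, counted from the minimum at the reactant end of the path, by 1.0 kcal/mol, which counts as about the same. Next, going from the gas phase to the SMD (solvation model based on density) continuum model of acetonitrile at B3LYP-D3(BJ)/def2-SVP, in electronic energy, moves the barrier, counted from the minimum at the reactant end of the path, by 0.2 kcal/mol, which counts as about the same. Then, going from the gas phase to a conductor-like polarizable continuum model of toluene at B3LYP-D3(BJ)/def2-SVP, in electronic energy, moves the barrier, counted from the minimum at the reactant end of the path, by 0.5 kcal/mol, which counts as about the same. Finally, going from the gas phase to the SMD (solvation model based on density) continuum model of toluene at B3LYP-D3(BJ)/def2-SVP, in electronic energy, moves the barrier, counted from the minimum at the reactant end of the path, by 0.3 kcal/mol, which counts as about the same.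

The step ends in the triazole. The calculation gives a -20.9 kcal/mol reaction energy in electronic energy between the minima at the two ends of the path at ωB97M-V/def2-TZVP//B3LYP-D3(BJ)/def2-SVP in the gas phase. The geometry's own level gives a -16.2 kcal/mol reaction energy in electronic energy between the minima at the two ends of the path at B3LYP-D3(BJ)/def2-SVP in the gas phase. The blind forecast of -42.0 kcal/mol for the reaction energy in electronic energy between the minima at the two ends of the path at ωB97M-V/def2-TZVP//B3LYP-D3(BJ)/def2-SVP in the gas phase came out 21.1 kcal/mol too low.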